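In `COC(=O)[C:9](C#N)=[N+:1]=[N-:4]` the diazo carbon C9 bears two groups, a methyl ester and a cyano group, and it is doubly bonded to N1, which is in turn doubly bonded to the terminal nitrogen N4. The formal charges of this chain are drawn as plus on N1 and minus on N4. In `[CH:7]#[C:5]C#N` the triple bond C5-C7 has a cyano group on C5 and one hydrogen on C7. The labelled step is `COC(=O)[C:9](C#N)=[N+:1]=[N-:4].N#C[C:5]#[CH:7]>>COC(=O)[C@@:9]1(C#N)[N:1]=[N:4][CH:7]=[C:5]1C#N`. The step drawn here, read from left to right, is a 1,3-dipolar cycloaddition of a diazo compound to an alkyne.

Two bonds form, and each joins one end of the chain of C9, N1 and N4 to one end of C5-C7. C9-C5 is a new bond between the two carbons that carry cyano groups. N4-C7 is a new bond between the terminal nitrogen and the carbon that carries the hydrogen. C9-N1 drops to a single bond. C5-C7 drops to a double bond. N1-N4 is drawn as a double bond in the diazo compound and in the product. The ester group and the cyano groups are drawn unchanged on both sides of the arrow, and every atom of both reactants stands in the one product. The calculation describes the ester carbonyl group as s-cis to the C9-N1 bond in the transition state, with the reacting atoms in a ring of five atoms.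

The product `COC(=O)[C@@:9]1(C#N)[N:1]=[N:4][CH:7]=[C:5]1C#N` contains a new five-membered ring of C9, N1, N4, C7 and C5. C9 now bears four different substituents: the ester group, the cyano group, N1 and C5. The formal charges of the diazo chain are gone.

In this class two molecules meet at the saddle point; level, geometries and harmonic frequencies: B3LYP-D3(BJ)/def2-SVP; ideal gases, 298.15 K, 1 atm each; barriers count from the separated molecules. The Gibbs free energy of activation is the electronic barrier plus the changes in zero-point energy and thermal enthalpy, plus the entropy term, which is minus the temperature times the change in entropy. In electronic energy 17.0 kcal/mol, in free energy 28.3 kcal/mol: this reaction's correction comes to +11.3 kcal/mol. By itself the entropy term is +11.4 kcal/mol: two molecules that moved freely are one unit at the saddle point, and that motion is now vibration. Over 227 counted reactions of the class: a median of +12.8 kcal/mol, +11.6 kcal/mol to +14.4 kcal/mol for four in five; here it lies under that range. A margin of 1.6 kcal/mol around the electronic barrier plus 12.8 kcal/mol took in at least four in five of these reactions: keep it for a further reaction. This reaction's own sum, 29.8 kcal/mol, misses the computed 28.3 kcal/mol by 1.5 kcal/mol: inside the margin; the margin is the longer of that range's two sides from the median, so a reaction beyond the end nearer the median can still lie inside it.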